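`C/[N+:4]([CH2-:10])=[CH:5]/[C:3](C)=[O:2].FC(F)(F)[C:6]#[CH:8]`

Put a 4-nitrophenyl group on C5 in place of the acetyl group: what becomes of the barrier and of the transition state? I start from the drawing. The acetyl member is `C/[N+:4]([CH2-:10])=[CH:5]/[C:3](C)=[O:2].FC(F)(F)[C:6]#[CH:8]>>C[N:4]1[CH2:10][C:6](C(F)(F)F)=[CH:8][C@@H:5]1[C:3](C)=[O:2]`. The 4-nitrophenyl member brings `[CH2-]/[N+](C)=C\c1ccc([N+](=O)[O-])cc1` to the same partner, `C#CC(F)(F)F`.

I read the atoms one by one. N4 carries a methyl group. C5 is joined to N4 by a double bond. C10 is the methylene end on N4. In the partner, C6 carries the trifluoromethyl group and C8 carries the hydrogen. Two bonds form in this step: C5-C8 and C10-C6. The product holds a five-membered ring, and C8-C6 is drawn there as a double bond and N4-C5 as a single bond.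

Now the change. The group I swapped sits on C5. C5 gains a bond in this step. The change stands on a reacting atom, and nothing else differs between the two members. That fixes my questions. How high is the barrier in each member? Where does each step end?

I take the barrier now. Energies are given in electronic energy at ωB97M-V/def2-TZVP//B3LYP-D3(BJ)/def2-SVP in the gas phase, unless something else is named, and a barrier is counted from the separated molecules. Going from the acetyl member to the 4-nitrophenyl member lowers the barrier in electronic energy above the separated molecules at ωB97M-V/def2-TZVP//B3LYP-D3(BJ)/def2-SVP in the gas phase by 3.5 kcal/mol, from 0.1 kcal/mol to -3.4 kcal/mol.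

Next I look inside each transition state. The bond orders are of Wiberg's kind, in the IAO basis and the charges are IAO charges, at B3LYP-D3(BJ)/def2-SVP. The bond to ask about now is C5-C8, at the carbon with the swapped group, and then C10-C6, at the methylene end. Which of these two has come further in each member? C10-C6 and C5-C8 are about equally far along at the transition state of the acetyl member. C10-C6 and C5-C8 are about equally far along at the transition state of the 4-nitrophenyl member. For the position on the path, the transition state is early in both members. The two members are about the same in the mean share of their change in bond order that the two forming bonds have made, the charge on C8, the charge on C6 and the synchronicity, all at the transition state.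

I turn to the atoms that do differ. At C5, the atom bearing the swapped group, the charge on C5 at the transition state of the 4-nitrophenyl member, -0.13 e, is more positive than that at the transition state of the acetyl member, -0.19 e. At C10, the methylene end, the charge on C10 at the transition state of the acetyl member, -0.21 e, is more positive than that at the transition state of the 4-nitrophenyl member, -0.25 e.

I follow the path down to the ring. The reaction energy in electronic energy between the separate, relaxed molecules of the two sides at ωB97M-V/def2-TZVP//B3LYP-D3(BJ)/def2-SVP in the gas phase for the acetyl member, -78.8 kcal/mol, is higher than that for the 4-nitrophenyl member, -90.8 kcal/mol.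

One check on the two barriers remains. The barrier in electronic energy above the separated molecules at B3LYP-D3(BJ)/def2-SVP in the gas phase for the acetyl member, -3.1 kcal/mol, is higher than that for the 4-nitrophenyl member, -5.2 kcal/mol.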